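`C1CC1[C:9]([CH:8]=[CH2:7])=[CH2:5].O=[N+]([O-])[CH:4]=[CH2:1]`

Two bonds have to be made, C7-C4 and C5-C1, and none is broken outright. C7 and C5 are the two methylene ends of the diene `C1CC1[C:9]([CH:8]=[CH2:7])=[CH2:5]`, whose inner carbon C9 carries a cyclopropyl group. C4 and C1 are the two carbons of the alkene `O=[N+]([O-])[CH:4]=[CH2:1]`, and C4 is the one that bears the nitro group.

What happens to the double bonds as drawn? C7-C8 drops to a single bond, C9-C5 drops to a single bond, and C4-C1 drops to a single bond. C8-C9 rises to a double bond. The product `O=[N+]([O-])[C@H:4]1[CH2:7][CH:8]=[C:9](C2CC2)[CH2:5][CH2:1]1` is a cyclohexene in which the nitro carbon C4 is joined to C7 and the cyclopropyl carbon C9 is joined to C5.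

What does the saddle point look like? The reacting atoms form a ring of six atoms there, and the approach is endo. The saddle point and the minima on both sides were optimised at B3LYP-D3(BJ)/def2-SVP, and every other level named below is a single point on those geometries.

How high does the saddle point lie above the two separate molecules, and what does ring closure release? For the convention, what follows is electronic energy at B3LYP-D3(BJ)/def2-SVP in the gas phase wherever nothing else is named, with each barrier counted from the separated molecules. The geometry's own level yields a barrier of 4.7 kcal/mol in electronic energy above the separated molecules at B3LYP-D3(BJ)/def2-SVP in the gas phase. For the whole step it yields a reaction energy in electronic energy between the separate, relaxed molecules of the two sides at B3LYP-D3(BJ)/def2-SVP in the gas phase that comes to -52.2 kcal/mol.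

What does the other basis set do to these two numbers when the functional is kept? The single points return a barrier of 4.3 kcal/mol in electronic energy above the separated molecules at B3LYP-D3(BJ)/6-31G(d)//B3LYP-D3(BJ)/def2-SVP in the gas phase. As for the shift, in electronic energy in the gas phase, the change from B3LYP-D3(BJ)/def2-SVP to B3LYP-D3(BJ)/6-31G(d)//B3LYP-D3(BJ)/def2-SVP moves the barrier, counted from the separated molecules, by 0.3 kcal/mol, which counts as about the same. Alongside it stands a reaction energy in electronic energy between the separate, relaxed molecules of the two sides at B3LYP-D3(BJ)/6-31G(d)//B3LYP-D3(BJ)/def2-SVP in the gas phase that comes to -51.5 kcal/mol.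

What follows when the basis set is kept and the functional is exchanged? Here the calculation finds a barrier of 3.3 kcal/mol in electronic energy above the separated molecules at PBE0-D3(BJ)/def2-SVP//B3LYP-D3(BJ)/def2-SVP in the gas phase. Against the geometry's own level, in electronic energy in the gas phase, the change from B3LYP-D3(BJ)/def2-SVP to PBE0-D3(BJ)/def2-SVP//B3LYP-D3(BJ)/def2-SVP lowers the barrier, counted from the separated molecules, by 1.4 kcal/mol. The step as a whole has a reaction energy in electronic energy between the separate, relaxed molecules of the two sides at PBE0-D3(BJ)/def2-SVP//B3LYP-D3(BJ)/def2-SVP in the gas phase that comes to -62.5 kcal/mol.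

And when both the functional and the basis set are exchanged? The step as a whole then has a reaction energy in electronic energy between the separate, relaxed molecules of the two sides at ωB97X-D/def2-TZVP//B3LYP-D3(BJ)/def2-SVP in the gas phase that comes to -51.4 kcal/mol. For the saddle point the single points give a barrier of 13.4 kcal/mol in electronic energy above the separated molecules at ωB97X-D/def2-TZVP//B3LYP-D3(BJ)/def2-SVP in the gas phase. Set against the starting level, in electronic energy in the gas phase, the change from B3LYP-D3(BJ)/def2-SVP to ωB97X-D/def2-TZVP//B3LYP-D3(BJ)/def2-SVP raises the barrier, counted from the separated molecules, by 8.7 kcal/mol.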